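A: On seeing `C[C@](c1ccc(Cl)c(Cl)c1)(c1nc2ccccc2s1)[OH:6].CC(C)[C:5](=O)[n+:1]1ccc(N2CCCC2)cc1.CC(C)C(=O)[O-:9]>>CC(C)[C:5](=O)[O:6][C@@](C)(c1ccc(Cl)c(Cl)c1)c1nc2ccccc2s1.CC(C)C(=O)[OH:9].c1c[n:1]ccc1N1CCCC1`, the forecaster thought of a strongly activated acyl pyridinium meeting a tertiary alcohol. The forecaster was shown the structures, the bonds that change, the method and the questions, but no number. As drawn, the step is an acyl transfer from an acyl pyridinium ion to an alcohol, with a carboxylate taking the proton.

B: What should make this step hard?

A: The forecaster pictured a tight ion pair among the reactants, with the isobutyrate against the cation. That contact should stabilize the reactants strongly, and it should have to reorganize partly to let O6 approach C5. The dichlorophenyl and benzothiazole rings should also make O6 a weaker nucleophile.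

B: And what should help it?

A: The forecaster reasoned that those same rings would make H6 more acidic. It also reasoned that the acyl pyridinium would be very electrophilic, and that the proton transfer would neutralize charge. The forecaster judged that these effects would offset the costs in part.

B: What about the transition state itself?

A: The forecaster pictured a tetrahedral-like carbon at C5. It expected C5-N1 to be stretched well beyond its normal length, since the ring nitrogen should be a good leaving group and the carbonyl carbon should be pyramidalizing. It also expected the strongly basic carboxylate in the gas phase to pull H6 substantially, and it expected the proton to sit slightly nearer O6 than O9.

B: What does the calculation say?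

A: The origin of both geometries and energies is the neural network potential OrbMol v2. The potential mimics ωB97M-V with def2-TZVPD. Electronic energies were corrected by a small network trained on like steps at the potential's target DFT level. Gas-phase electronic energy is meant, counted from the reactant-side minimum; at the reactant end the molecules lie together as one complex.

B: How high is the step?

A: The climb comes out as a barrier of 9.2 kcal/mol. The blind guess of 15.0 kcal/mol for the barrier came out 5.8 kcal/mol too high. Just one starting conformer and arrangement of the partners was followed.

B: And the overall energy?

A: This step carries a reaction energy that comes to -14.0 kcal/mol, from the first minimum to the last, where the products stay together as one complex.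

B: Now the bonds, beginning with the new ones.

A: The Wiberg bond orders are those of GFN2-xTB. The alcohol oxygen and the acyl carbon show O6-C5 measuring 1.96 Å in the transition state, with O6-C5 with a bond order of 0.35. The ester in the product has O6-C5 measuring 1.35 Å at the product end. The carboxylate oxygen and the moving proton show H6-O9 at 1.05 Å in the transition structure, with H6-O9 with a bond order of 0.66. The acid in the product has H6-O9 measuring 1.02 Å at the path's end.

B: And the bond to the ring nitrogen?

A: Here the calculation yields a C5-N1 length of 1.47 Å at the path's reactant end and C5-N1 measuring 1.53 Å in the transition structure. The guess of 1.70 Å for C5-N1 ended up 0.17 Å too long. The same bond carries C5-N1 with a bond order of 0.81.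

B: That leaves the alcohol's own proton. How does it stand?

A: The optimised saddle point has O6-H6 with a bond order of 0.17. The two geometries give O6-H6 at 1.01 Å at the path's reactant end and O6-H6 measuring 1.47 Å at the saddle point. The guess of 1.20 Å for O6-H6 proved 0.27 Å too short. The expectation that the proton would sit slightly nearer O6 did not hold, as it lies nearer O9 at the saddle point. The electronic energies hold no zero-point energy, while a hydrogen moves in this step. The drawing leaves out a hydrogen bond from the former H6 to N1, present at the end. The path ends with the pyridine off the carbon, and a shallow adduct in between cannot be ruled out at the reference level.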